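Start from the drawing and trust nothing else yet: `COC[N:3]=[N+:6]=[N-:9].CO/[CH:8]=[CH:7]/C>>COC[N:3]1[N:6]=[N:9][C@H:7](C)[C@H:8]1OC`. On the azide, N3 carries a methylene group that bears a methoxy group, and from N3 the chain runs on through N6 to N9. N6 has the formal positive charge, N9 has the formal negative charge, and N9 carries no substituent. On the alkene, C8 bears a methoxy group and one hydrogen, while C7 bears a methyl group and one hydrogen. The step drawn here, read from left to right, is a 1,3-dipolar cycloaddition of an azide to an alkene.

Two bonds form, N3-C8 and N9-C7. The nitrogen with the substituent thus meets the carbon with the methoxy group, and the bare terminal nitrogen meets the carbon with the methyl group. The product holds a ring of five atoms: N3, N6, N9, C7 and C8. In the drawing, N3-N6 drops to a single bond, and C8-C7 drops to a single bond. The formal charges of the azide are gone from the product as drawn.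

That much the drawing shows; the rest has to come from the calculation. Its terms deserve a hard look too: unless something else is named, barriers are counted from the complex of the two partners and given in electronic energy, in the gas phase, at B3LYP-D3(BJ)/def2-SVP. Likewise, the bond orders are of Wiberg's kind, in the IAO basis and the charges are IAO charges.

Where on the path does the transition state lie? 40% of the stretch of the path in which the bonds change lies before the transition state. Look hard at N9 and C7, and at N3 and C8. 40% into the stretch of the path in which the bonds change, the electronic energy at B3LYP-D3(BJ)/def2-SVP in the gas phase stands at 19.4 kcal/mol above the complex of the two partners; N3-C8 is 2.26 Å long (bond order 0.26), N9-C7 is 2.04 Å long (0.43).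

How high is that saddle point, really? The calculation gives a barrier of 19.4 kcal/mol at B3LYP-D3(BJ)/def2-SVP in the gas phase, in electronic energy, above the complex of the two partners. A second computed value stands beside it, a barrier of 24.3 kcal/mol at ωB97M-V/def2-TZVP//B3LYP-D3(BJ)/def2-SVP in the gas phase, in electronic energy, above the complex of the two partners.

Which of the two new bonds has come further there, N9-C7 or N3-C8? N9-C7 is further along than N3-C8 at the transition state. And how far in bond order do the two new bonds stand at that saddle point? At the transition state the two forming bonds stand, on average, at 35% of their change in bond order; under 40% counts as early and over 60% as late, so it is early; the per cent of the stretch measures something else, the place on the way.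

Do N3-C8 and N9-C7 change together, or one after the other? Along the path N3-C8 lags behind N9-C7. Each bond has its own mark on the way. N9-C7 has made half of its change by 44% of the stretch of the path in which the bonds change, and N3-C8 has made half of its change by 62% of that stretch. The path runs in one stage.

What has become of N3-C8 and N9-C7 beyond the saddle point? 97% into the stretch of the path in which the bonds change, the electronic energy at B3LYP-D3(BJ)/def2-SVP in the gas phase stands at 10.4 kcal/mol below the complex of the two partners; N3-C8 is 1.62 Å long (bond order 0.85), N9-C7 is 1.49 Å long (0.97). From the point at 97% of that stretch the energy has 13.4 kcal/mol yet to fall to the minimum at the product end of the path. The computed balance of the step is a -23.8 kcal/mol reaction energy at B3LYP-D3(BJ)/def2-SVP in the gas phase, in electronic energy, between the minima at the two ends of the path.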